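`N#C[C:9]1=[CH:3]C[CH:1]=[CH:7]1.N#C[C:6]#[CH:5]`

The ring of six atoms in which the bonds change takes in C1, C7, C9 and C3 of one molecule and C5 and C6 of the other, as drawn in this reaction: `N#C[C:9]1=[CH:3]C[CH:1]=[CH:7]1.N#C[C:6]#[CH:5]>>N#C[C:9]1=[CH:7][C@H:1]2C[C@@H:3]1[C:6](C#N)=[CH:5]2`. The step drawn here, read from left to right, is a Diels-Alder reaction with an alkyne as the dienophile. The left side holds two molecules. One is cyanocyclopentadiene, a five-membered carbon ring whose diene runs from C3 through C9 and C7 to C1, with double bonds at C3-C9 and C7-C1. The cyano group stands on C9, the diene ends C3 and C1 carry one hydrogen each, and the ring's methylene carbon spans those two ends. The other molecule is cyanoacetylene, whose triple bond is C6-C5; C6 carries the cyano group and C5 carries one hydrogen. The right side holds one molecule, a bicyclic carbon skeleton with two cyano groups, in which the methylene carbon has become a one-carbon bridge between the bridgeheads C3 and C1. Two bonds are new there: C3-C6 forms and C1-C5 forms. Each joins an end of the diene to an end of the triple bond. C3 already stands next to C9, so it ends up bonded to both cyano-bearing carbons. No pair of atoms loses its bond altogether. C3-C9 drops to a single bond, C7-C1 drops to a single bond, C9-C7 rises to a double bond, and C6-C5 goes from a triple to a double bond. Throughout this class two molecules become one; both reaction energies are taken between the separate, relaxed molecules of the two sides, the reactant side's energy being taken off the product side's; everything here is at B3LYP-D3(BJ)/def2-SVP in the gas phase, the geometries and harmonic frequencies too. The correction of this step is +5.0 kcal/mol: its reaction energy is -38.1 kcal/mol in electronic energy and -33.1 kcal/mol with zero-point energy. Every vibration keeps some energy even at absolute zero, its zero-point energy; one molecule made from two has more vibrations than the two had together. Across all classes, over 22,029 computed steps in which two molecules become one (none larger than 28 non-hydrogen atoms), the median correction is +4.5 kcal/mol, four in five from +3.4 kcal/mol to +5.6 kcal/mol; so a step of no known class is estimated by its electronic reaction energy plus 4.5 kcal/mol, with 1.1 kcal/mol as the margin. That margin comes from the classes counted, most of them cycloadditions, and holds less often outside them. Among 121 counted steps of this class the median correction is +4.5 kcal/mol; +3.7 kcal/mol to +5.2 kcal/mol holds four in five; this step's own correction lies inside that range. On a further step of the class the estimate of the reaction energy with zero-point energy is its electronic reaction energy plus 4.5 kcal/mol, give or take 0.8 kcal/mol (how far that range reaches from its median); the two margins come from how far the corrections scatter; the error of the level itself is in neither. Worked on this step, the rule by the count of molecules gives -33.6 kcal/mol; computed: -33.1 kcal/mol; 0.5 kcal/mol apart, inside the count's margin of 1.1 kcal/mol. The class's rule yields -38.1 kcal/mol plus 4.5 kcal/mol, that is -33.6 kcal/mol, and leaves 0.5 kcal/mol to the computed -33.1 kcal/mol: inside the class's margin of 0.8 kcal/mol; here the two rules come equally near.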